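The bonds to account for can be read from the step as drawn, `COC(=O)[C:3](/[CH:6]=[CH:1]/COC[CH:4]=[CH2:7])=[CH2:9]>>COC(=O)[C:3]1=[CH:6][C@@H:1]2COC[C@H:4]2[CH2:7][CH2:9]1`. Two new carbon-carbon bonds are made: C1-C4 forms and C9-C7 forms. No bond breaks outright. C3-C9 drops to a single bond, C4-C7 drops to a single bond, C1-C6 drops to a single bond, and C6-C3 rises to a double bond. The product carries a six-membered ring of C1, C6, C3, C9, C7 and C4, with the ester group on C3. The chain through the oxygen atom links C1 to C4, and in the product it lies in a five-membered ring. As drawn, from left to right, this step is an intramolecular Diels-Alder reaction.

The saddle point and the minima on both sides were optimised at B3LYP-D3(BJ)/def2-SVP, and every other level is a single point on those geometries. At the saddle point the two rings meet at a reacting carbon-carbon bond, and the ring fusion is trans. How high is the barrier at this saddle point? How much does that number differ from one level to another?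

The setting, unless another is named: electronic energy, B3LYP-D3(BJ)/def2-SVP, the gas phase, with a barrier measured from the reactant at its lowest located minimum. The geometry's own level assigns the step a 19.2 kcal/mol barrier at B3LYP-D3(BJ)/def2-SVP in the gas phase, in electronic energy, above the reactant at its lowest located minimum. Keeping that functional and exchanging the basis set, the calculation arrives at a 19.8 kcal/mol barrier at B3LYP-D3(BJ)/def2-TZVP//B3LYP-D3(BJ)/def2-SVP in the gas phase, in electronic energy, above the reactant at its lowest located minimum. The third level in line yields a 23.2 kcal/mol barrier at B3LYP/6-31G(d)//B3LYP-D3(BJ)/def2-SVP in the gas phase, in electronic energy, above the reactant at its lowest located minimum. A change of functional brings a 17.0 kcal/mol barrier at PBE0-D3(BJ)/def2-TZVP//B3LYP-D3(BJ)/def2-SVP in the gas phase, in electronic energy, above the reactant at its lowest located minimum. Two levels remain. The first of them assigns the step a 22.8 kcal/mol barrier at ωB97X-D/def2-SVP//B3LYP-D3(BJ)/def2-SVP in the gas phase, in electronic energy, above the reactant at its lowest located minimum. The second assigns it a 22.8 kcal/mol barrier at ωB97M-V/def2-TZVP//B3LYP-D3(BJ)/def2-SVP in the gas phase, in electronic energy, above the reactant at its lowest located minimum.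

What does the whole step come to, from reactant to product, with the levels in the same order? The geometry's own level yields a reaction energy of -36.3 kcal/mol at B3LYP-D3(BJ)/def2-SVP in the gas phase, in electronic energy, between the reactant and the product, each at its lowest located minimum. With the exchanged basis set comes a reaction energy of -31.9 kcal/mol at B3LYP-D3(BJ)/def2-TZVP//B3LYP-D3(BJ)/def2-SVP in the gas phase, in electronic energy, between the reactant and the product, each at its lowest located minimum. The third level in line yields a reaction energy of -33.8 kcal/mol at B3LYP/6-31G(d)//B3LYP-D3(BJ)/def2-SVP in the gas phase, in electronic energy, between the reactant and the product, each at its lowest located minimum. The change of functional brings a reaction energy of -43.9 kcal/mol at PBE0-D3(BJ)/def2-TZVP//B3LYP-D3(BJ)/def2-SVP in the gas phase, in electronic energy, between the reactant and the product, each at its lowest located minimum. Of the two remaining levels, the first has a reaction energy of -44.7 kcal/mol at ωB97X-D/def2-SVP//B3LYP-D3(BJ)/def2-SVP in the gas phase, in electronic energy, between the reactant and the product, each at its lowest located minimum. The second has a reaction energy of -40.1 kcal/mol at ωB97M-V/def2-TZVP//B3LYP-D3(BJ)/def2-SVP in the gas phase, in electronic energy, between the reactant and the product, each at its lowest located minimum.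

What remains is the shift of each barrier against the geometry's own level, again in the same order. Beginning with the exchanged basis set, set against B3LYP-D3(BJ)/def2-SVP, B3LYP-D3(BJ)/def2-TZVP//B3LYP-D3(BJ)/def2-SVP moves the barrier, counted from the reactant at its lowest located minimum, by 0.6 kcal/mol: the two values count as about the same; both barriers are in electronic energy in the gas phase. Next in line, set against B3LYP-D3(BJ)/def2-SVP, B3LYP/6-31G(d)//B3LYP-D3(BJ)/def2-SVP raises the barrier, counted from the reactant at its lowest located minimum, by 4.0 kcal/mol; both barriers are in electronic energy in the gas phase. With the change of functional, set against B3LYP-D3(BJ)/def2-SVP, PBE0-D3(BJ)/def2-TZVP//B3LYP-D3(BJ)/def2-SVP lowers the barrier, counted from the reactant at its lowest located minimum, by 2.2 kcal/mol; both barriers are in electronic energy in the gas phase. Then, set against B3LYP-D3(BJ)/def2-SVP, ωB97X-D/def2-SVP//B3LYP-D3(BJ)/def2-SVP raises the barrier, counted from the reactant at its lowest located minimum, by 3.6 kcal/mol; both barriers are in electronic energy in the gas phase. Finally, set against B3LYP-D3(BJ)/def2-SVP, ωB97M-V/def2-TZVP//B3LYP-D3(BJ)/def2-SVP raises the barrier, counted from the reactant at its lowest located minimum, by 3.6 kcal/mol; both barriers are in electronic energy in the gas phase.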